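In `CO[C@H:9]1[C:4](=O)[CH:3]=[C:2]1c1cccc([N+](=O)[O-])c1>>CO/[CH:9]=[C:2](\c1cccc([N+](=O)[O-])c1)[CH:3]=[C:4]=O`, the bond that has to break is C4-C9, and no bond has to form between atoms not yet joined. The reactant holds a four-membered ring of C9, C4, C3 and C2. C9 carries the methoxy group and one hydrogen, C4 carries the carbonyl oxygen, C3 carries one hydrogen, and C2 carries the aromatic ring with its nitro group. Once C4-C9 is broken, the ring is open and the chain runs from C9 through C2 and C3 to C4. C2-C9 rises to a double bond, C4-C3 rises to a double bond, and C3-C2 drops to a single bond. C4 keeps its oxygen and in the product has double bonds to both C3 and that oxygen. The methoxy group stays on C9 and the aromatic ring stays on C2. As drawn, from left to right, this step is an electrocyclic ring opening of a cyclobutenone to a vinylketene.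

The saddle point and the minima on both sides were optimised at B3LYP-D3(BJ)/def2-SVP, and each other level here is a single point on those geometries. How high is the barrier of this step? How far does its number differ from level to level? What happens to the energy between the two sides? Barriers are counted from the reactant at its lowest located minimum; unless something else is named they are given in electronic energy, in the gas phase, at B3LYP-D3(BJ)/def2-SVP.

The shifts come ahead of the barriers. One of the three other levels differs from the geometry's own level in its basis set alone, and there in electronic energy in the gas phase, the change from B3LYP-D3(BJ)/def2-SVP to B3LYP-D3(BJ)/6-31G(d)//B3LYP-D3(BJ)/def2-SVP moves the barrier, counted from the reactant at its lowest located minimum, by 0.7 kcal/mol, which counts as about the same. Two further levels differ in functional and in basis set. For the first of these, in electronic energy in the gas phase, the change from B3LYP-D3(BJ)/def2-SVP to ωB97M-V/def2-TZVP//B3LYP-D3(BJ)/def2-SVP raises the barrier, counted from the reactant at its lowest located minimum, by 3.9 kcal/mol. For the second, in electronic energy in the gas phase, the change from B3LYP-D3(BJ)/def2-SVP to ωB97X-D/6-311+G(d,p)//B3LYP-D3(BJ)/def2-SVP raises the barrier, counted from the reactant at its lowest located minimum, by 4.3 kcal/mol. Now the barrier itself: the barrier in electronic energy above the reactant at its lowest located minimum in the gas phase, always with the saddle point and the minima on both sides as optimised at B3LYP-D3(BJ)/def2-SVP, comes to 21.2 kcal/mol at B3LYP-D3(BJ)/def2-SVP, 21.9 kcal/mol at B3LYP-D3(BJ)/6-31G(d), 25.1 kcal/mol at ωB97M-V/def2-TZVP and 25.5 kcal/mol at ωB97X-D/6-311+G(d,p).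

The two sides of the step remain to be set against each other, the ring `CO[C@H]1C(=O)C=C1c1cccc([N+](=O)[O-])c1` and the open chain `CO/C=C(/C=C=O)c1cccc([N+](=O)[O-])c1`. At the geometry's own level the calculation has a reaction energy of -2.7 kcal/mol in electronic energy between the separate, relaxed molecules of the two sides at B3LYP-D3(BJ)/def2-SVP in the gas phase, and beside it stands a reaction energy of -0.7 kcal/mol in electronic energy between the separate, relaxed molecules of the two sides at B3LYP-D3(BJ)/6-31G(d)//B3LYP-D3(BJ)/def2-SVP in the gas phase. The remaining two levels give a reaction energy of -0.1 kcal/mol in electronic energy between the separate, relaxed molecules of the two sides at ωB97M-V/def2-TZVP//B3LYP-D3(BJ)/def2-SVP in the gas phase and a reaction energy of 0.9 kcal/mol in electronic energy between the separate, relaxed molecules of the two sides at ωB97X-D/6-311+G(d,p)//B3LYP-D3(BJ)/def2-SVP in the gas phase.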